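In `C[C:4]1=[CH:6]C1`, a methyl group sits on C4, a hydrogen sits on C6, and the unlabelled methylene carbon is bonded to both of them. C4 and C6 are joined by a double bond, and with the methylene carbon they make up a ring of three carbon atoms. The other molecule, `[CH:9]#[N+:2][O-:5]`, is an open chain of three atoms: C9, N2 and O5. C9 carries one hydrogen and is tied to N2 by a triple bond, while N2 is joined to O5 by a single bond. N2 bears a formal positive charge and O5 a formal negative charge, so the molecule as a whole is neutral. The two ends of this chain, C9 and O5, are the atoms that meet the ring. A new bond C9-C6 forms between the two hydrogen-bearing carbons, and a new bond O5-C4 forms between the oxygen end of the chain and the ring carbon with the methyl group. In the same step, C9-N2 drops to a double bond and C6-C4 drops to a single bond. No bond is drawn as breaking, and the ring of three carbon atoms stays closed. The product, `C[C@:4]12C[C@H:6]1[CH:9]=[N:2][O:5]2`, carries no formal charges. It contains a new ring of five atoms, made up of C4, C6, C9, N2 and O5, and this ring shares C4 and C6 with the ring of three. The methyl group stays on C4, which is now also bonded to O5. C6 keeps its hydrogen and is now also bonded to C9. C9 keeps its hydrogen as well, and the methylene carbon remains the bridge between C4 and C6. The product is drawn with a defined configuration at C4 and at C6.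

As drawn, this reaction is a 1,3-dipolar cycloaddition of a nitrile oxide to an alkene; a card of that class is counted over 54 such reactions that we have computed ourselves, each with a path that joins its two ends; all of them pair a nitrile oxide with a cyclopropene. A barrier counts from the separated molecules; all energies are electronic, at ωB97M-V/def2-TZVP//B3LYP-D3(BJ)/def2-SVP in the gas phase. Eight of ten barriers of the card lie between 8.6 kcal/mol and 12.7 kcal/mol; the median is 9.7 kcal/mol. The card's test on itself: each member is left out in turn and given the median of the others; the mean absolute error is 1.4 kcal/mol, and 70% of the estimates lie within two kcal/mol. This reaction's own estimate, made without it, is 9.7 kcal/mol. The barrier from the calculation itself is 11.4 kcal/mol. That lies inside the span of the card's middle eight tenths. The estimate missed by 1.7 kcal/mol, too low; that is about as large as the card's mean error of 1.4 kcal/mol. At the saddle point, C9-C6: between 2.26 Å and 2.31 Å in eight of ten of the card's reactions, 2.28 Å by the card's estimate, 2.27 Å in the calculation; O5-C4: between 2.35 Å and 2.52 Å in eight of ten of the card's reactions, 2.43 Å by the card's estimate, 2.50 Å in the calculation. The saddle point is early, judged by how far the bond changes have come.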